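`CC(C)C[C:1](=[CH2:5])[CH2:4][O:9][S@:6](C)=O`

C5-S6 has to be made and C4-O9 has to be broken in the reaction on our board, `CC(C)C[C:1](=[CH2:5])[CH2:4][O:9][S@:6](C)=O>>CC(C)C[C:1]([CH2:5][S@@:6](C)(=O)=[O:9])=[CH2:4]`. The step drawn here, read from left to right, is a [2,3] rearrangement of an allyl sulfinate to an allyl sulfone.

Let us read the left side slowly. C4 is a methylene carbon joined to C1 and to O9, and O9 links it to S6. S6 carries a methyl group and a second oxygen, doubly bonded. C1 carries a branched alkyl chain and is doubly bonded to C5, a methylene end. On the right, S6 stands on C5 and carries the methyl group and two doubly bonded oxygens, O9 among them. C5-C1 drops to a single bond, C1-C4 rises to a double bond, and O9-S6 rises to a double bond. O9 and S6 stay bonded from left to right, so the group as a whole leaves C4 by its oxygen and arrives at C5 by its sulfur. The reacting atoms are C1, C4, O9, S6 and C5, and at the transition state they form a ring of five atoms.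

What is open for us is where the saddle point of this path lies, how high it stands, and how the two bonds share out the change. For the energies, barriers are counted from the minimum at the reactant end of the path; unless something else is named they are given in electronic energy, in the gas phase, at B3LYP-D3(BJ)/def2-SVP. For the bonds, the charges are IAO charges and the bond orders are of Wiberg's kind, in the IAO basis.

Look at C4-O9 and at C5-S6: at 24% of the stretch of the path in which the bonds change the electronic energy at B3LYP-D3(BJ)/def2-SVP in the gas phase is 31.8 kcal/mol above the minimum at the reactant end of the path, with C5-S6 at 2.61 Å (bond order 0.13), C4-O9 at 1.92 Å (0.54).

Where does the transition state lie? The transition state lies at 36% of the stretch of the path in which the bonds change.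

How high does it stand? The calculation finds a barrier in electronic energy above the minimum at the reactant end of the path at B3LYP-D3(BJ)/def2-SVP in the gas phase that comes to 33.8 kcal/mol. Next to that stands a barrier in electronic energy above the minimum at the reactant end of the path at ωB97M-V/def2-TZVP//B3LYP-D3(BJ)/def2-SVP in the gas phase that comes to 34.9 kcal/mol.

Which of C4-O9 and C5-S6 has come further at that saddle point? At the transition state, C4-O9 is further along than C5-S6.

And how far have the bond changes come on average? Judged by how far the bond changes have come at the transition state, 46% on average (under 40% early, over 60% late), the transition state is central; the per cent of the stretch says where it lies on the way, which is another measure.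

Do the two bonds change together or one after the other? Along the path C4-O9 changes before C5-S6. Placed on the path, C4-O9 is half changed at 28% of the stretch of the path in which the bonds change, and C5-S6 is half changed at 56% of that stretch.

We read C5-S6 and C4-O9 once more: at 51% of the stretch of the path in which the bonds change the electronic energy at B3LYP-D3(BJ)/def2-SVP in the gas phase is 31.4 kcal/mol above the minimum at the reactant end of the path, with C5-S6 at 2.43 Å (bond order 0.34), C4-O9 at 2.30 Å (0.18).

For the rest, at 51% of that stretch the path is not yet at its end: the energy there lies 28.1 kcal/mol above the minimum at the product end of the path. The path closes with a reaction energy of 3.3 kcal/mol in electronic energy between the minima at the two ends of the path at B3LYP-D3(BJ)/def2-SVP in the gas phase. The def2-SVP basis is too small for the bonds of oxidised sulfur. On the same geometries the more reliable ωB97M-V/def2-TZVP gives this step a reaction energy of -11.5 kcal/mol. In electronic energy the step is therefore downhill, not uphill.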